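Bonds to make and break in `O=[C:5]=[CH:6]/[CH:8]=[C:1](/F)[CH:4]=[CH2:3]>>O=[C:5]1[CH2:3][CH:4]=[C:1](F)[CH:8]=[CH:6]1`: C5-C3 is the one new bond, and nothing breaks outright. The other five changes are changes of order along the chain. C5-C6 drops to a single bond, C8-C1 drops to a single bond and C4-C3 drops to a single bond, while C6-C8 rises to a double bond and C1-C4 rises to a double bond.

Walk along the open chain as drawn. C5 is the ketene carbon, double-bonded to the oxygen on one side and to C6 on the other. C6 has a single bond to C8, C8 has a double bond to C1, and C1 bears the fluorine. C1 has a single bond to C4, and C4 carries a double bond to C3, the methylene end of a vinyl group. As drawn, C6 and C4 stand on the same side of the double bond between C8 and C1, with the fluorine opposite C6. So C5 and C3 are the two ends of one chain of six carbons.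

Now the product. It is a six-membered ring, closed through C5 and C3. C5 is a ketone carbon joined to C3 and C6, and C3 is a methylene between C5 and C4. The ring holds two carbon-carbon double bonds, one between C6 and C8 and one between C1 and C4, and the fluorine is still on C1. The carbon-oxygen double bond is there on both sides of the arrow, and C3 keeps both its hydrogens, so no hydrogen moves.

How high is the barrier to this closure?

Each number in a solvent rests on single points at the gas-phase geometries, in electronic energy at B3LYP-D3(BJ)/def2-SVP, and is set against the gas phase; the barrier is counted from the minimum at the reactant end of the path; up to 0.5 kcal/mol counts as about the same. For the closure at C5-C3 the calculation finds a barrier of 8.4 kcal/mol in the gas phase. In the conductor-like model acetonitrile lowers the barrier by 0.2 kcal/mol and toluene lowers it by 0.1 kcal/mol: both count as about the same as in the gas phase. In SMD acetonitrile lowers the barrier by 0.5 kcal/mol and toluene lowers it by 0.5 kcal/mol: both count as about the same as in the gas phase. Which of the two continuum models is used, the conductor-like one or SMD, moves the barrier by no more than 0.5 kcal/mol for either solvent. The fluorine stays bonded to C1 from one end of the step to the other. By charge is meant the IAO charge. The labelled atoms are the chain carbons C5, C6, C8, C1, C4 and C3: at them C5-C3 forms, C6-C8 and C1-C4 gain double-bond character, and C5-C6, C8-C1 and C4-C3 drop to single bonds. Signs aside, the labelled atoms bear 0.16 e less charge at the transition state than at the reactant end of the path. Of every 100 steps computed alike whose labelled atoms bear over 0.10 e less charge, signs aside, at the transition state, acetonitrile in the conductor-like model lowers the barrier in 31, leaves it about the same in 35 and raises it in 34: this step is one of the 35 with about the same barrier; in SMD acetonitrile leaves this step's barrier about the same.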